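What can be read from the drawing alone? The reactant `[H]/N=C(\N)[NH:4][O:3][CH:6](C)C` has an isopropyl carbon, C6, bound to the oxygen O3, and O3 is bound to the nitrogen N4. C6 carries two methyl groups and one hydrogen. N4 carries one hydrogen and is attached to the central carbon of a guanidine unit, which also bears an amino group and an imino group. In the product `[H]/N=C(\N)[N@@H+:4]([O-:3])[CH:6](C)C` the isopropyl group sits on N4, which is drawn with a positive formal charge, and O3 is drawn with a negative one. The bond between N4 and O3 is kept on both sides of the arrow. Two bonds are at stake: C6-O3 breaks, and C6-N4 forms. The carbon moves from one atom to that atom's direct neighbour.

What would somebody say who had only these drawings? The forecaster reasoned that the two methyl groups let C6 carry positive charge during the shift. It reasoned that the bond to oxygen has to stretch to let the carbon bridge both heteroatoms, so the bond to oxygen should give way ahead of the making of the bond to nitrogen. The forecaster thought that the charged product should lie above the reactant in energy and that the separation of charge should appear only at the end, so the transition state was expected to be late. The forecaster argued that the tight three-centre arrangement and the unfavourable energy balance should make the barrier high. The forecaster pictured a single saddle, so the path was expected to run in one stage.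

Each of these claims needs a number, and each number needs its conventions. On energies: unless something else is named, an energy here is an electronic energy at B3LYP-D3(BJ)/def2-SVP in the gas phase, and a barrier is counted from the minimum at the reactant end of the path. On the electronic measures, the charges are IAO charges and the bond orders are of Wiberg's kind, in the IAO basis.

Where do the atoms stand near the start of the stretch, and what has been paid there? The quantities to look at are the separation of C6 from each heteroatom and the energy; at 22% of the stretch of the path in which the bonds change the electronic energy at B3LYP-D3(BJ)/def2-SVP in the gas phase is 47.2 kcal/mol above the minimum at the reactant end of the path, with C6-N4 at 2.12 Å (bond order 0.03), C6-O3 at 1.83 Å (0.75).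

How high is the top? At the saddle point the calculation gives a barrier in electronic energy above the minimum at the reactant end of the path at B3LYP-D3(BJ)/def2-SVP in the gas phase that comes to 69.1 kcal/mol. Does that figure depend on the method chosen for the geometry? A single-point energy on the same structures yields a barrier in electronic energy above the minimum at the reactant end of the path at ωB97M-V/def2-TZVP//B3LYP-D3(BJ)/def2-SVP in the gas phase that comes to 68.4 kcal/mol. Set against the height, the blind forecast of 48.0 kcal/mol for the barrier in electronic energy above the minimum at the reactant end of the path at B3LYP-D3(BJ)/def2-SVP in the gas phase came out 21.1 kcal/mol too low.

Where on the path does this top lie? The transition state lies at 65% of the stretch of the path in which the bonds change. As to its character, the blind forecast that the transition state would be late does not hold: judged by how far the bond changes have come, the transition state is central.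

Which of the two bonds has come how far there? C6-O3 is further along than C6-N4 at the transition state. Concerning the sequence over the whole path: the blind forecast that C6-O3 would change before C6-N4 along the path has the numbers leaning in its favour: they put C6-O3 ahead, though not by enough on every measure for a firm call.

What is left to do beyond the top? The place to look is close to the product end of the stretch, again at both contacts of C6 and at the energy; at 93% of the stretch of the path in which the bonds change the electronic energy at B3LYP-D3(BJ)/def2-SVP in the gas phase is 56.9 kcal/mol above the minimum at the reactant end of the path, with C6-N4 at 1.80 Å (bond order 0.71), C6-O3 at 2.14 Å (0.03).

Is there any resting place between the two ends? The blind forecast that the path would run in one stage holds: the path has a single stage.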